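`C/[N:6]=[CH:7]/[C:8](Br)=[N+:1]=[N-:9]`

Start with what sits on the reacting atoms: a methyl group on the imine nitrogen N6, one hydrogen on C7, a bromine on C8, and the diazo unit made of C8, N1 and the terminal N9, all in `C/[N:6]=[CH:7]/[C:8](Br)=[N+:1]=[N-:9]`. The other side is `C[n:6]1[cH:7][c:8](Br)[n:1][n:9]1`. As drawn, from left to right, this step is a ring closure of an alpha-diazoimine to a 1,2,3-triazole. The reactant is an open chain: N6 has a double bond to C7, C7 a single bond to C8, C8 a double bond to N1, and N1 a double bond to N9. N1 carries a formal plus charge, N9 a formal minus charge. The product is neutral and has one five-membered ring. One new bond appears, N6-N9, and it closes that ring. No connection between atoms is gone. Written with localised bonds, N6-C7 and C8-N1 each drop to a single bond and C7-C8 rises to a double bond. N6 ends up bonded to three atoms: its methyl carbon, C7 and N9. Each reaction energy is taken between the reactant and the product, each at its lowest located minimum; both levels are run on one set of geometries, from B3LYP-D3(BJ)/def2-SVP; the comparison is of electronic energies in the gas phase. For this step the calculation gives a reaction energy of -25.4 kcal/mol at B3LYP-D3(BJ)/def2-SVP and of -30.3 kcal/mol at ωB97M-V/def2-TZVP: a shift of -4.9 kcal/mol. In this class, with 92 steps counted, the median shift is -4.5 kcal/mol, with eight of ten between -5.7 kcal/mol and -3.9 kcal/mol; this step is among those counted and lies inside that span. For a further step of this class, take 4.5 kcal/mol off the value at B3LYP-D3(BJ)/def2-SVP, and the result estimates that step's reaction energy at ωB97M-V/def2-TZVP; 1.2 kcal/mol is the margin, that span's farthest reach from its median; that margin is on the change of level alone. This step by the rule: -25.4 kcal/mol less 4.5 kcal/mol comes to -29.9 kcal/mol; the value computed at ωB97M-V/def2-TZVP is -30.3 kcal/mol; the two values lie 0.4 kcal/mol apart, inside the margin.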